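`Fc1ccccc1[C:8]#[N+:6][S-:1].CS[C:3]#[C:4]C`

One group changes, and you find it on C8: the 2-fluorophenyl member starts from `Fc1ccccc1C#[N+][S-]`, the pentafluorophenyl member from `Fc1c(F)c(F)c(C#[N+][S-])c(F)c1F`. Everything else stays as it was, and both react with `CC#CSC`. Here is the whole step for the 2-fluorophenyl member: `Fc1ccccc1[C:8]#[N+:6][S-:1].CS[C:3]#[C:4]C>>CS[c:3]1[c:8](-c2ccccc2F)[n:6][s:1][c:4]1C`.

Where does the varied group sit relative to the reacting atoms? Look at the drawing. C8-N6 and C3-C4 are both drawn as triple bonds in the reactants. C3 carries the methylthio group and C4 the methyl group. C8-C3 forms and S1-C4 forms, in the same step, and the aryl group stands directly on C8, an atom that takes on a new bond. The change therefore sits on the reacting centre itself, and you have several open questions. What happens to the barrier? Does the new bond at C8 respond, or the bond at the other end of the reacting unit? What about the charge on S1? And where does the step end?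

Keep one convention in mind for all that comes: the level is ωB97M-V/def2-TZVP//B3LYP-D3(BJ)/def2-SVP in the gas phase and the energies are given in electronic energy, unless something else is named; a barrier is counted from the separated molecules. Now to the barrier: going from the 2-fluorophenyl member to the pentafluorophenyl member lowers the barrier in electronic energy above the separated molecules at ωB97M-V/def2-TZVP//B3LYP-D3(BJ)/def2-SVP in the gas phase by 1.8 kcal/mol, from 10.9 kcal/mol to 9.1 kcal/mol.

Next, look at each transition state, with this meaning for the terms you will meet: by bond order is meant the Wiberg bond order in the IAO basis, by charge the IAO charge, at B3LYP-D3(BJ)/def2-SVP. The group sits on C8. The bond to ask about now is C8-C3. How does it stand against S1-C4, the other new bond? S1-C4 and C8-C3 are about equally far along at the transition state of the 2-fluorophenyl member, and at the transition state of the pentafluorophenyl member, S1-C4 and C8-C3 are about equally far along. Where on the path does the saddle point lie? The transition state is early in both members. What of the carbon charges and the evenness of the change? The two members are about the same in the mean share of their change in bond order that the two forming bonds have made, the charge on C8, the charge on C3, the charge on C4 and the synchronicity, all at the transition state.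

Now turn to the sulfur. The optimised structures show S1 with a charge of 0.03 e at the transition state of the 2-fluorophenyl member and S1 with a charge of 0.05 e at the transition state of the pentafluorophenyl member.

And where does the step end? The reaction energy in electronic energy between the separate, relaxed molecules of the two sides at ωB97M-V/def2-TZVP//B3LYP-D3(BJ)/def2-SVP in the gas phase for the 2-fluorophenyl member, -85.1 kcal/mol, is higher than that for the pentafluorophenyl member, -88.9 kcal/mol.

Finally, compare a second pair of barriers: the barrier in electronic energy above the separated molecules at B3LYP-D3(BJ)/def2-SVP in the gas phase for the pentafluorophenyl member, 5.9 kcal/mol, is lower than that for the 2-fluorophenyl member, 7.5 kcal/mol.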